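How high is the barrier for `C[N@@H+:9](c1ccc(F)cc1)[BH3-:7].O=[C:8]=[O:3]>>C[N:9](c1ccc(F)cc1)[BH2:7].O=[CH:8][OH:3]`, and what does its transition state look like?

Let us take this slowly and begin with someone who saw only the structures. On seeing them, the forecaster thought the two molecules were well matched in polarity.

As drawn, from left to right, this step is a transfer of two hydrogens from an amine borane to carbon dioxide.

Partner A is `[BH3-:7][N@@H+:9](C)c1ccc(F)cc1`, which bears B7, H9, H7 and N9, and partner B is `O=[C:8]=[O:3]`, which bears O3 and C8.

Now read the drawing with care. B7 carries H7, and N9 carries H9. N9 also bears a methyl group and a ring with fluorine on it, and B7 and N9 stay joined on both sides of the arrow. Two bonds break, H9-N9 and B7-H7, and two form, H7-C8 and H9-O3.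

From here the forecaster reasoned step by step. It expected boron to bring a negatively polarized hydrogen and nitrogen a positively polarized one. It reasoned that the positive carbon of carbon dioxide would take H7, and it expected the basic oxygen to take H9. The forecaster argued that the hard part would be getting both transfers to run together. Bending the linear carbon dioxide toward a trigonal shape should also cost energy. The forecaster expected the aryl ring with its fluorine to make H9 more acidic and easier to release. The forecaster reasoned that breaking B7-H7 and H9-N9 with no assistance would set the height of the barrier, and it expected the aryl group to keep that height somewhat under that of a purely alkyl amine. For the geometry, it expected B7-H7 to be stretched from its normal length. It also expected H7-C8 to stay noticeably longer than a finished bond to carbon. The forecaster reasoned that both bond changes would stand midway, and it concluded that the transition state would be central with carbon dioxide partly bent.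

Now to the calculation, one question at a time. Begin with the hydrogen on its way to carbon.

The optimised structure opens with B7-H7 at 1.23 Å at the reactant end of the path and reaches B7-H7 at 1.53 Å at the transition state.

The forecast of 1.38 Å for B7-H7 was 0.15 Å too short.

Next, look at the carbon side of that same hydrogen. The path ends with H7-C8 at 1.12 Å at the product end of the path, and the saddle point has H7-C8 at 1.24 Å at the transition state.

The forecast of 1.45 Å for H7-C8 was 0.21 Å too long.

Now follow H9, which travels between nitrogen and oxygen. On the nitrogen side the calculation has H9-N9 at 1.02 Å at the reactant end of the path and then H9-N9 at 1.24 Å at the transition state. The oxygen side has H9-O3 at 1.25 Å and then H9-O3 at 0.97 Å at the product end of the path.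

How far has each bond come at the saddle point? Bond orders are Wiberg bond orders in the IAO basis and charges are IAO charges, at B3LYP-D3(BJ)/def2-SVP. Around H7 the structure has a B7-H7 bond order of 0.33 at the transition state and an H7-C8 bond order of 0.60. Around H9 it has an H9-N9 bond order of 0.46 and an H9-O3 bond order of 0.40. H7-C8 has covered 67% of the way to its product bond order, and H9-O3 has covered 47% of the way to its product bond order. On average the four forming and breaking bonds stand at 57% of their change in bond order, with a synchronicity of 0.89 at the transition state.

The blind forecast that the transition state would be central holds: this is a central transition state.

Charge moves between the two molecules as well. Partner A has given up 0.38 e of charge at the transition state, and partner B has taken up 0.38 e of charge at the transition state.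

Now we can ask what it costs to reach this shape. The setting, unless another is named: electronic energy, ωB97M-V/def2-TZVP//B3LYP-D3(BJ)/def2-SVP, the gas phase, with a barrier measured from the complex of the two partners. For the cost of distortion, a different level is named in each number that comes next, so read each one with its own setting. The 44.1 kcal/mol of electronic energy to distort partner A, the 40.8 kcal/mol of electronic energy to distort partner B and the electronic interaction energy of -69.7 kcal/mol between them add up to the barrier of 15.2 kcal/mol in electronic energy above the separated molecules at B3LYP-D3(BJ)/def2-SVP in the gas phase. Of the two distortions, the electronic distortion energy of partner A at B3LYP-D3(BJ)/def2-SVP in the gas phase, 44.1 kcal/mol, is larger than that of partner B, 40.8 kcal/mol.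

The calculation also has a barrier that comes to 22.9 kcal/mol above the complex of the two partners, in electronic energy at B3LYP-D3(BJ)/def2-SVP in the gas phase.

The depth of the complex is no sharp number here: in a double-zeta basis close partners borrow each other's basis functions, and that lowers both the complex and the transition state by a few kcal/mol against the separated molecules.

For the step as a whole, the calculation gives a 3.1 kcal/mol reaction energy between the minima at the two ends of the path, in electronic energy at ωB97M-V/def2-TZVP//B3LYP-D3(BJ)/def2-SVP in the gas phase.

That leaves your first question, the height counted from the complex. The answer is a barrier that comes to 28.6 kcal/mol above the complex of the two partners, in electronic energy at ωB97M-V/def2-TZVP//B3LYP-D3(BJ)/def2-SVP in the gas phase.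

The blind forecast of 27.0 kcal/mol for the barrier in electronic energy above the complex of the two partners at ωB97M-V/def2-TZVP//B3LYP-D3(BJ)/def2-SVP in the gas phase was 1.6 kcal/mol too low, which counts as a hit.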